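Start with the groups at the reacting atoms, and keep the drawing in front of you: `O=[S:5]1(=O)[CH2:7][CH:1]=[C:6](c2cccc(F)c2)[CH2:9]1>>O=[S:5]=O.Fc1cccc([C:6]([CH:1]=[CH2:7])=[CH2:9])c1`.

The step drawn here, read from left to right, is a cheletropic loss of sulfur dioxide from a 3-sulfolene to a diene.

The left side is one molecule, a five-membered ring. What sits on S5? Two oxygens, each doubly bonded, and the ring carbons C7 and C9. C7 and C9 are methylene groups, each with two hydrogens. C1, joined to C7, carries one hydrogen and a double bond to C6. C6, joined also to C9, carries no hydrogen; its remaining substituent is a phenyl ring with a fluorine meta to the point of attachment.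

The right side has two separate molecules. One is sulfur dioxide, S5 with its two oxygens and no carbon partner. The other is the diene, a chain of four carbons in the order C7, C1, C6, C9.

Which bonds are gone? C7-S5 and C9-S5 break. And which are new? C7-C1 rises to a double bond, C6-C9 rises to a double bond, and C1-C6 drops to a single bond.

Both levels are run on one set of geometries, from B3LYP-D3(BJ)/def2-SVP; the energies are electronic, in the gas phase; a reaction energy is the difference between the separate, relaxed molecules of the two sides. From B3LYP/def2-SVP to B3LYP-D3(BJ)/def2-SVP this step's reaction energy goes from 3.2 kcal/mol to 9.4 kcal/mol; the shift is +6.2 kcal/mol. Within the class, over 493 counted steps, the median shift is +7.6 kcal/mol, with eight of ten between +6.3 kcal/mol and +10.1 kcal/mol; this step, one of those counted, lies under that span. For a further step in this class, the estimate of the reaction energy at B3LYP-D3(BJ)/def2-SVP is the value at B3LYP/def2-SVP plus 7.6 kcal/mol, with a margin of 2.5 kcal/mol (how far that span reaches from its median); such a margin covers the move from one level to the other and says nothing of the error left at the second. For this step the rule yields 3.2 kcal/mol plus 7.6 kcal/mol, that is 10.8 kcal/mol; the calculation at B3LYP-D3(BJ)/def2-SVP has 9.4 kcal/mol; the two values lie 1.4 kcal/mol apart, inside the margin; since the margin is the span's longer side, a step beyond the end nearer the median can still lie inside it. This step's reaction energy is better taken from ωB97M-V/def2-TZVP, which on the same geometries gives +18.4 kcal/mol.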